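Exam question: for the reaction `C[N:2]=[N+:5]=[N-:1].C/[CH:9]=[CH:8]\[N+](=O)[O-]>>C[N:2]1[N:5]=[N:1][C@@H:9](C)[C@H:8]1[N+](=O)[O-]`, what happens when the methyl group on N2 is replaced by a 2-chlorophenyl group, as in `[N-]=[N+]=Nc1ccccc1Cl`?

Two bonds form, N2-C8 and N1-C9, and they close a ring of five atoms through N5. C8-C9 drops to a single bond in the same step, and N2-N5 drops to a single bond too. The change sits directly on a reacting atom: N2 is the azide end that gains the bond to C8. The methyl group puts one carbon on N2; the 2-chlorophenyl group puts a ring carbon there, with the chlorine on the neighbouring ring carbon. The other azide end, N1, and the alkene are drawn alike in both reactions: C8 bears the nitro group and C9 its own methyl group.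

Three questions are open. What does the change do to the barrier? At the transition state, how do N2-C8 and N1-C9 stand relative to each other, and what charge sits on the atoms that react? Where does the step end?

The barrier comes first. Unless something else is named, an energy here is an electronic energy at ωB97M-V/def2-TZVP on geometries from B3LYP-D3(BJ)/def2-SVP in the gas phase and a barrier is counted from the separated molecules. For the two members, from the methyl member to the 2-chlorophenyl member the barrier in electronic energy above the separated molecules at ωB97M-V/def2-TZVP//B3LYP-D3(BJ)/def2-SVP in the gas phase goes down by 1.2 kcal/mol, from 17.4 kcal/mol to 16.2 kcal/mol.

The transition states come next, and for them bond orders are Wiberg bond orders in the IAO basis and charges are IAO charges, at B3LYP-D3(BJ)/def2-SVP. Where on the path do they stand? The transition state is early in both members.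

The bond on the changed atom is N2-C8, and its partner in closing the ring is N1-C9. How do these two stand against each other in the 2-chlorophenyl member? At the transition state of the 2-chlorophenyl member, N2-C8 is less advanced than N1-C9. The two members can then be compared on both new bonds and on the four atoms that carry them. Placed beside each other, the two members are about the same in the share of its change in bond order that N2-C8 has made, the share of its change in bond order that N1-C9 has made, the charge on N2, the charge on N1, the charge on C8 and the charge on C9, all at the transition state.

The step ends at the ring with the nitro group on C8 and the varied group on N2: `C[C@@H]1N=NN(C)[C@@H]1[N+](=O)[O-]` for the methyl member and `C[C@@H]1N=NN(c2ccccc2Cl)[C@@H]1[N+](=O)[O-]` for the 2-chlorophenyl member. For the whole step, the reaction energy in electronic energy between the separate, relaxed molecules of the two sides at ωB97M-V/def2-TZVP//B3LYP-D3(BJ)/def2-SVP in the gas phase for the methyl member, -35.6 kcal/mol, and that for the 2-chlorophenyl member, -36.6 kcal/mol, are about the same.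

A second look at the two barriers comes from the method behind the geometries: the barrier in electronic energy above the separated molecules at B3LYP-D3(BJ)/def2-SVP in the gas phase for the 2-chlorophenyl member, 10.3 kcal/mol, is lower than that for the methyl member, 11.6 kcal/mol.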